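`O=C1CC[N+:5](=[CH2:1])[N-:6]1.C1CC1[CH:8]=[CH2:7]>>O=C1CC[N:5]2[CH2:1][C@H:8](C3CC3)[CH2:7][N:6]12`

`O=C1CC[N+:5](=[CH2:1])[N-:6]1.COC(=O)O[CH:8]=[CH2:7]>>COC(=O)O[C@H:8]1[CH2:1][N:5]2CCC(=O)[N:6]2[CH2:7]1`

Taken from left to right as drawn, each of the two reactions is a 1,3-dipolar cycloaddition of an azomethine imine to an alkene.

Both reactions start from the same azomethine imine, `[CH2:1]=[N+:5]1CCC(=O)[N-:6]1`: a five-membered ring with N5 and N6 side by side, a carbonyl carbon bonded to N6, and a methylene end, C1, double-bonded to N5. N5 carries the positive formal charge and N6 the negative one. On the left-hand side of each reaction this molecule stands beside an alkene whose double bond joins C8 and C7, with C7 as the bare methylene end. The right-hand side of each reaction is a single bicyclic molecule: a new five-membered ring, made up of N5, C1, C8, C7 and N6, shares N5 and N6 with the old ring. Two bonds are new on this side, C1-C8 and N6-C7. C1-N5 drops to a single bond, C8-C7 drops to a single bond, and the formal charges on N5 and N6 are gone. The one group that is changed stands on C8. In the cyclopropyl member, `[CH2:7]=[CH:8]C1CC1`, C8 bears a cyclopropyl ring through one of its carbons. In the methoxycarbonyloxy member, `[CH2:7]=[CH:8]OC(=O)OC`, C8 bears the methoxycarbonyloxy group through an oxygen. The group sits directly on an atom whose bonds change: on the alkene carbon on the left-hand side, and on the ring carbon between C1 and C7 on the right-hand side.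

Structures are not part of the comparison: reactants and products are the gas-phase ones in both media; which member has the lower, that is the more negative, reaction energy is said only for differences above 1.0 kcal/mol; for both members the reaction energy is taken between the separate, relaxed molecules of the two sides, right-hand side less left-hand side; the level B3LYP-D3(BJ)/def2-SVP and electronic energy are common to the four reaction energies.

In the gas phase the cyclopropyl member shows a reaction energy of -41.8 kcal/mol, the methoxycarbonyloxy member one of -42.8 kcal/mol; with a difference of 1.0 kcal/mol no lower member is named.

Taken in a conductor-like polarizable continuum model of acetonitrile, the reaction energy is -35.3 kcal/mol in the cyclopropyl member's case and -36.6 kcal/mol in the methoxycarbonyloxy member's; the methoxycarbonyloxy member's reaction energy is the lower of the two, by 1.3 kcal/mol.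

The difference, the methoxycarbonyloxy member's reaction energy less the cyclopropyl member's, is what a formal exchange would cost or give: the methoxycarbonyloxy member's reaction forwards together with the cyclopropyl member's backwards.

The step from the gas phase to the conductor-like model of acetonitrile changes the reaction energy of the cyclopropyl member by +6.5 kcal/mol and that of the methoxycarbonyloxy member by +6.2 kcal/mol; the difference was -1.0 kcal/mol and becomes -1.3 kcal/mol: a change of 0.3 kcal/mol.

The count for this class covers 113 pairs built from 146 reactions: the median shift of a reaction energy is 4.2 kcal/mol in size, the median change of a difference 1.0 kcal/mol; eight in ten differences change by 1.7 kcal/mol or less; of 82 pairs with a lower member in the gas phase, that member is still the lower in the conductor-like model of acetonitrile in 71, the other one in 1, and the call is too close in 10; this pair is one of the pairs counted for the class.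

On a further pair from this class, the difference in the conductor-like model of acetonitrile can be put equal to the one in the gas phase, a rule that is off by 1.7 kcal/mol or less eight times out of ten; the lower member stays the lower in 71 of 82 pairs that can be ranked; a difference changes by 1.0 kcal/mol in the median, a reaction energy on its own shifts by 4.2 kcal/mol: at least twice as much; what is measured is the change of medium, not the error of the continuum model.

The rule, applied to this pair, misses by 0.3 kcal/mol, within the 1.7 kcal/mol allowed; in the gas phase no lower member can be named, while in the conductor-like model of acetonitrile the methoxycarbonyloxy member lies lower.

How often such an estimate holds was counted on some computed cases of the class; for further cases it may hold less often.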